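On seeing the structures, the forecaster thought of a methyl group shifting between the two outer atoms of a three-atom array. What do the drawings themselves show? The reactant is `C=[C:6](/[C:7](O)=[N:2]\O)[CH3:1]` and the product is `C=[C:6]=[C:7](O)[N:2](O)[CH3:1]`. In the reactant the methyl carbon C1 is bonded to C6. In the product it is bonded to N2. Between the two pictures C1-N2 forms and C1-C6 breaks. C7 stands between C6 and N2, so the four reacting atoms make a ring of four at the saddle point. As drawn, C7-N2 drops to a single bond and C7-C6 rises to a double bond.

What has to be known about the height of the barrier? The forecaster reasoned that a thermal shift of a saturated alkyl group of this kind would be unfavourable in orbital terms. It pictured C1 bound weakly to both C6 and N2, and it expected a heavy penalty for such a bridged arrangement. What about the two distances? The forecaster expected both partial bonds to be stretched beyond normal lengths. It expected the forming bond to be the slightly shorter one, and it reasoned that nitrogen has the smaller covalent radius. Where would the saddle point lie between the two sides? The forecaster judged both distances to be about equally developed, so it guessed a central transition state.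

Now the geometry of the saddle point has to be known. The calculation gives C1-N2 at 2.05 Å and C1-C6 at 2.33 Å at the transition state. A distance alone says nothing about how strongly two atoms are bound, and a further measure is needed: by bond order is meant the Wiberg bond order in the IAO basis, by charge the IAO charge, at B3LYP-D3(BJ)/def2-SVP on the data set's geometries. On that measure the calculation gives C1-N2 with a bond order of 0.45 at the transition state and C1-C6 with a bond order of 0.41. The two bonds inside the array show C7-C6 with a bond order of 1.33 and C7-N2 with a bond order of 1.40. What share of its change has each of the methyl bonds made? C1-N2 has made 46% of its change in bond order, and C1-C6 has made 60% of its change in bond order. On the average of the two: the two forming and breaking bonds have made 53% of their change in bond order on average.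

Next, how high is the saddle point? A convention has to be fixed for the energies: what follows is electronic energy at B3LYP-D3/TZVP in the gas phase wherever nothing else is named, with each barrier counted from the reactant as the data set optimised it on its own. The RGD1 data set reports no path followed from this saddle point at a DFT level; it assigned the saddle point to this reaction with a trained classifier; the energies, at B3LYP-D3/TZVP, are the set's own, and the bond orders and charges are ours, at B3LYP-D3(BJ)/def2-SVP on the set's geometries. The calculation gives a 95.6 kcal/mol barrier in electronic energy at B3LYP-D3/TZVP in the gas phase (above the reactant as the data set optimised it on its own). For the two sides it gives a 35.0 kcal/mol reaction energy in electronic energy at B3LYP-D3/TZVP in the gas phase (between the molecules of the two sides, each as the data set optimised it on its own). For the way back it gives a reverse barrier in electronic energy at B3LYP-D3/TZVP in the gas phase (above the product as the data set optimised it on its own) that comes to 60.6 kcal/mol.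

What became of each item? On the barrier: the blind forecast of 60.0 kcal/mol for the barrier in electronic energy at B3LYP-D3/TZVP in the gas phase (above the reactant as the data set optimised it on its own) lies 35.6 kcal/mol under the calculated value. On the forming bond: the blind forecast of 2.00 Å for C1-N2 at the transition state is 0.05 Å shorter than the calculated value and counts as a hit. On the breaking bond: the forecast of 2.05 Å for C1-C6 is 0.28 Å shorter than the calculated value. On the position of the saddle point: the blind forecast that the transition state would be central holds: the saddle point is central.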